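The groups at the reacting atoms of `N#C[C:11]1=[C:2](C#N)[C@:3]2(c3ccccc3)[CH:10]=[CH:1][C@H:4]1[CH2:6][CH2:9]2>>N#C[c:11]1[c:2](C#N)[c:3](-c2ccccc2)[cH:10][cH:1][cH:4]1.[CH2:6]=[CH2:9]` can be read off the drawing: C3 bears a phenyl group, C4 bears a hydrogen, and their neighbours C2 and C11 each bear a cyano group. As drawn, from left to right, this step is a retro-Diels-Alder loss of an alkene from a bicyclooctadiene to an arene. The reactant `N#C[C:11]1=[C:2](C#N)[C@:3]2(c3ccccc3)[CH:10]=[CH:1][C@H:4]1[CH2:6][CH2:9]2` is the bicyclooctadiene, with C3 and C4 as its bridgeheads. Three bridges join these two atoms. One bridge consists of C2 and C11, joined by a double bond, with C2 attached to C3 and C11 attached to C4. A second consists of C10 and C1, also joined by a double bond, each carrying a hydrogen, with C10 attached to C3 and C1 attached to C4. The third consists of the two methylene groups C9 and C6, with C9 attached to C3 and C6 attached to C4. Each bridge holds two carbons, so every ring of the skeleton has six members. The bridgeheads differ as drawn: C3 carries the phenyl group and no hydrogen, whereas C4 carries one hydrogen. The bonds that break are C3-C9 and C4-C6, the two links between the saturated bridge and the bridgeheads. C6-C9 rises to a double bond, and this fragment is ethene, `C=C`. The six carbons C3, C2, C11, C4, C1 and C10 stay joined in one ring. In that ring, C3-C2, C3-C10, C11-C4 and C4-C1 gain double-bond character, while C2-C11 and C1-C10, each drawn double in the reactant, drop in bond order. What is new in `N#C[c:11]1[cH:4][cH:1][cH:10][c:3](-c2ccccc2)[c:2]1C#N` is a benzene ring, in which the two cyano groups and the phenyl group stand on the consecutive atoms C11, C2 and C3, and C4 keeps its hydrogen. B3LYP-D3(BJ)/def2-SVP for energies, geometries and harmonic frequencies alike, an ideal gas at 298.15 K and 1 atm; in this class one molecule passes through the saddle point, and barriers count from the reactant at its lowest located minimum. Added here are the changes in zero-point energy and thermal enthalpy and the entropy term, which is minus the temperature times the change in entropy. A correction of -3.0 kcal/mol leads from 28.2 kcal/mol in electronic energy to 25.2 kcal/mol in free energy. One molecule keeps its translation and nearly all its rotation: the entropy term alone comes to -0.7 kcal/mol. Four in five of 113 counted reactions of the class show a correction from -3.4 kcal/mol to -2.7 kcal/mol, median -3.0 kcal/mol; here it lies inside that range. Taking 3.0 kcal/mol off the electronic barrier of each of these reactions gave the one in free energy to within 0.4 kcal/mol in at least four cases in five: the margin to keep. Here: 28.2 kcal/mol less 3.0 kcal/mol leaves 25.2 kcal/mol, against 25.2 kcal/mol computed: 0.0 kcal/mol apart, inside the margin.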